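At the reactant end of the path, before any bond has started to change, the molecule is the cation `[OH+]=C([CH:7]=[CH2:9])/[C:5](F)=[CH:1]/C(F)(F)F`, a ketone protonated at oxygen. The step as drawn is `[OH+]=C([CH:7]=[CH2:9])/[C:5](F)=[CH:1]/C(F)(F)F>>OC1=[C:5](F)[C@H:1](C(F)(F)F)[CH2:9][CH+:7]1`. The step drawn here, read from left to right, is a Nazarov cyclisation. In the reactant, a central carbon carries the oxygen, and two unsaturated arms start from it. One arm is a vinyl group: C7 bears one hydrogen and is doubly bonded to C9, a methylene end with no substituent. In the other arm, C5 bears a fluorine atom and is doubly bonded to C1, which bears one hydrogen and a trifluoromethyl group. This double bond is drawn with the central carbon and the trifluoromethyl group trans to each other. The formal positive charge stands on oxygen. Read along the chain, the five carbons run C9, C7, the central carbon, C5 and C1, and the two ends of this chain are not yet bonded to each other. The product is `OC1=[C:5](F)[C@H:1](C(F)(F)F)[CH2:9][CH+:7]1`, a five-membered ring of carbon atoms. C9-C1 forms as the new bond. C9-C7 drops to a single bond. C5-C1 drops to a single bond. No bond breaks in this step. The new bond joins two quite different ends: C9 carries two hydrogens, whereas C1 carries one hydrogen and the trifluoromethyl group, with the fluorine atom on the neighbouring C5. In the drawn product, the carbon-oxygen bond is single and the oxygen belongs to a hydroxy group. The bond from the central carbon to C5 is drawn double, and C5 still bears its fluorine atom. The formal positive charge is now drawn on C7, which bears one hydrogen and is bonded to the central carbon and to C9. C9 has become a ring methylene between C7 and C1. C1 is a stereocentre in the product, bonded to hydrogen, the trifluoromethyl group, C5 and C9. A bond's progress is the share made of its change in Wiberg bond order from end to end of the path; the energies, electronic, in the gas phase, at B3LYP-D3(BJ)/def2-SVP, count from the minimum at the reactant end of the path. The step has a barrier of 16.1 kcal/mol and a reaction energy of -14.1 kcal/mol. At the saddle point C9-C1 measures 2.21 Å (bond order 0.38). 36%: so far the forming bond has come at the saddle point; over 134 steps of the class, computed alike, the median is 40%, and the middle eight tenths run from 33% to 50%: this step lies inside that span. Up to a reaction energy of -5.8 kcal/mol, their median, these steps make up the half with the lower reaction energies, with saddle points at a median of 36%; the other half at 46%: in this class the bonds have come less far at the saddle points of the steps with the lower reaction energies; this step is of the half with the lower reaction energies. Three classes computed alike, in the order of their median reaction energies, each with that median and with the median of how far the bonds have come at its saddle points: 33 steps of the kind a transfer of two hydrogens from a dihydroarene to an alkene, drawn as one step: -39.0 kcal/mol, 40%; 38 steps of the kind a concerted [3,3] rearrangement of an O-allylic thiono compound to the S-allylic thiolo compound: -10.3 kcal/mol, 43%; this step's own class, 134 steps: -5.8 kcal/mol, 40%. Eight of ten or more of the steps of this step's class keep within 10 points of its median; allow for as much on a next step of the class; less far the lower that next step's reaction energy.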